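What sits at the reacting atoms of `C/[N:8]=[CH:2]/[CH:1]=[CH:4]\[O:9][C:5](=O)c1ccc(F)cc1`? N8 is an imine nitrogen: it bears a methyl group and is doubly bonded to C2. O9 is the single-bonded oxygen of an ester group, joined to C4 on one side and to C5 on the other. C5 is the carbonyl carbon of that ester group, and it also bears a phenyl ring with a fluorine atom at the ring position opposite the attachment to C5. Next to N8 stands C2, which carries one hydrogen, and next to O9 stands C4, which also carries one hydrogen.

What links these two ends? A chain of three carbons runs from N8 to O9: C2 is singly bonded to C1, and C1 is doubly bonded to C4, with one hydrogen on C1.

What do the same atoms look like in `C[N:8](/[CH:2]=[CH:1]\[CH:4]=[O:9])[C:5](=O)c1ccc(F)cc1`? N8 now carries three carbons by single bonds: the methyl carbon, C2 and C5. With its carbonyl oxygen, C5 makes N8 the nitrogen of an amide. C2 is doubly bonded to C1, and C4 is the carbon of an aldehyde group, with O9 as its oxygen.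

As drawn, from left to right, this step is a 1,5-shift of an acyl group from oxygen to nitrogen.

Which bonds does the acyl group change? At its carbonyl carbon, N8-C5 forms as a new bond and O9-C5 breaks. One bond to C5 is thus exchanged for another, and the group moves from one end of the chain to the other.

What becomes of the chain between N8 and O9? In the drawings, N8-C2 drops to a single bond and C2-C1 rises to a double bond. C1-C4 drops to a single bond, and C4-O9 rises to a double bond. The double bonds of the reactant, which stand at N8-C2 and C1-C4, are replaced by those at C2-C1 and C4-O9.

What stays as it was? The methyl group remains on N8. C2, C1 and C4 each carry one hydrogen on both sides of the arrow. C5 keeps its carbonyl oxygen and its fluorine-bearing phenyl ring, and the fluorine atom stays on that ring.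

How far a bond has come means the share that it has made of its change in Wiberg bond order between the path's two ends; energies are electronic, at B3LYP-D3(BJ)/def2-SVP, in the gas phase, counted from the minimum at the reactant end of the path. The step has a barrier of 8.5 kcal/mol and a reaction energy of -5.4 kcal/mol. At the saddle point N8-C5 measures 1.83 Å (bond order 0.47) and O9-C5 measures 1.54 Å (bond order 0.69).

There the two forming and breaking bonds have come 37% of their way on the mean; in its class, 35 steps computed alike, the median is 37% and eight of ten lie between 31% and 41%: this step lies inside that span. Cut in two at their median reaction energy, -6.4 kcal/mol, these steps part so: the more downhill half has its saddle points at a median of 35%, the other half at 37%: in this class the bonds have come less far at the saddle points of the more downhill steps; this step is of the less downhill half. Three classes, computed alike and ordered by their median reaction energies, each with that median and, behind it, the median of how far the bonds have come at its saddle points: a 1,3-dipolar cycloaddition of a nitrone to an alkyne, 258 steps: -43.2 kcal/mol, 31%; a Chapman rearrangement, 144 steps: -18.8 kcal/mol, 46%; this step's class, 35 steps: -6.4 kcal/mol, 37%. Within 6 points of the median of this step's class: there lie eight of ten or more of its steps, and so much a next step of the class has to allow for; less far the more downhill that next step is.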